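A: On the page stands `N#CCCCCC#CC#CC#CCCCCC[CH:4]=[O:11].C/[CH:10]=[CH:2]/[N:5]1CCC[C@H]1[C:9](=O)[OH:7]>>C[C@H:10]([C@@H:4](CCCCCC#CC#CC#CCCCCC#N)[OH:11])/[CH:2]=[N+:5]1/CCC[C@H]1[C:9](=O)[O-:7]`. At first sight the forecaster pictured a compact cyclic arrangement with the acid held close to the enamine.

B: Before the reasoning goes on, what do the drawn structures give for certain?

A: The step is an addition of a proline enamine to an aldehyde. C4-C10 forms, O11-H7 forms and H7-O7 breaks. N5 sits in a five-membered ring, and the ring carbon next to it bears the acid group. C4 carries a long chain with three alkyne units and a cyano group at its far end. In the product O11 is a hydroxyl oxygen on C4, C2-C10 has dropped to a single bond, N5 and C2 are joined by a double bond, and the acid group has become a carboxylate.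

B: What height did the forecaster give the barrier, and on what grounds?

A: The forecaster reasoned that acid activation of the aldehyde and the push from the nitrogen lone pair should ease the climb.

B: Did anything pull against that?

A: The forecaster thought charge separation toward the zwitterion would be poorly stabilised. The contact between carboxylate and iminium was, to the forecaster, the only relief. It judged the aliphatic aldehyde to be moderately electrophilic. The forecaster concluded with one figure for the barrier.

B: And the proton?

A: The forecaster argued that a developing alkoxide is far more basic than a carboxylate, so O11 should pull hard on H7. An unsupported alkoxide would be very unfavourable, so the transfer should be far along while the carbon-carbon bond forms.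

B: Where would that put H7?

A: The forecaster expected it near the middle of the two oxygens and slightly closer to O11. It concluded with a stretched H7-O7 and a matching figure for O11-H7.

B: Then to the calculation. What kind of numbers do we have?

A: Energies and structures stem from OrbMol v2, which is a neural network potential. Barriers start from the two partners' complex, in gas-phase electronic energy, if nothing else is said. This step comes out with a 17.8 kcal/mol barrier. The blind guess of 13.0 kcal/mol for the barrier ended up 4.8 kcal/mol too low. The path was followed from a single starting conformer.

B: And the energy change of the whole step?

A: The step carries a reaction energy of -0.7 kcal/mol, between the path's two minima.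

B: Now the carbon framework at the transition state.

A: Bond orders are Wiberg values, from GFN2-xTB. The computed structure has C4-C10 measuring 1.98 Å in the transition structure and a C4-C10 bond order of 0.42. The enamine part shows a C2-C10 bond order of 1.36 and an N5-C2 bond order of 1.43.

B: What about the two carbon-oxygen bonds?

A: The aldehyde and acid parts show a C4-O11 bond order of 1.40 and an O7-C9 bond order of 1.28. For comparison, the product has C4-C10 of length 1.56 Å at the path's end.

B: Now H7, on the side of the acid.

A: The reactant has H7-O7 of length 0.98 Å at the reactant end. The saddle point has an H7-O7 distance of 1.09 Å at the transition state and an H7-O7 bond order of 0.57. The forecast of 1.24 Å for H7-O7 proved 0.15 Å too long.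

B: And on the side of O11?

A: The product has O11-H7 of length 0.99 Å at the path's product end. The saddle point carries an O11-H7 bond order of 0.26 at the saddle point. H7-O7 at the transition state, 1.09 Å, is shorter than O11-H7, 1.35 Å. The blind guess of 1.19 Å for O11-H7 at the transition state turned out 0.16 Å too short. The potential aims to copy ωB97M-V in def2-TZVPD. To match DFT on similar steps, the energy of the saddle point was lowered by three tenths of a kcal/mol.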